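The bonds to be made and broken at silicon are read off `CCC[C:4](=[O:8])/[CH:5]=[C:1](/C)[O:6][SiH:7](C)C>>CCC/[C:4]([O:8][SiH:7](C)C)=[CH:5]/[C:1](C)=[O:6]`. O8-Si7 forms. O6-Si7 breaks. As drawn, from left to right, this step is a 1,5-shift of a silyl group between the two oxygens of a silyl enol ether of a 1,3-dicarbonyl compound.

The reactant is built on an unbranched chain of seven carbon atoms, and its two oxygens stand on C4 and C1, with C5 between these carbons. C4 is a ketone carbon: it carries a propyl group, is doubly bonded to O8 and is singly bonded to C5. C5 carries one hydrogen and is doubly bonded to C1. C1 carries a methyl group and O6, and O6 is the oxygen bonded to the silicon. Si7 carries one hydrogen and two methyl groups, and these three substituents stay on it through the step. The double bond between C5 and C1 is drawn with O6 and C4 on the same side. Between the oxygen that gives up Si7 and the oxygen that takes it up lie three carbon atoms, C1, C5 and C4.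

Four other bonds change order in the same step. C4-C5 rises to a double bond, and C1-O6 rises to a double bond. O8-C4 drops to a single bond, and C5-C1 drops to a single bond. New in the product, `CCC/[C:4](=[CH:5]/[C:1](C)=[O:6])[O:8][SiH:7](C)C`, are the ketone at C1 and the silyloxy group on C4, whose double bond to C5 is drawn with O8 and C1 on the same side. The two ends of the chain differ, with a propyl group on C4 and a methyl group on C1, so reactant and product are distinct isomers.

The geometries come from B3LYP-D3(BJ)/def2-SVP; the barriers, electronic energies in the gas phase, count from the reactant at its lowest located minimum. Between B3LYP-D3(BJ)/def2-SVP and ωB97M-V/def2-TZVP this step's barrier moves by +0.3 kcal/mol: from 7.0 kcal/mol to 7.3 kcal/mol. That move has a median of +0.1 kcal/mol in its class (49 steps computed alike) and runs from -0.5 kcal/mol to +0.5 kcal/mol in eight of ten: this step lies inside that span. The class's median move, +0.1 kcal/mol, is small: what counts on a next step of this class computed alike is the allowance: the barrier at B3LYP-D3(BJ)/def2-SVP with the median added came within 0.6 kcal/mol of the barrier at ωB97M-V/def2-TZVP in eight of ten or more of these steps. On this step itself 7.0 kcal/mol with the median added gives 7.1 kcal/mol, 0.2 kcal/mol from the 7.3 kcal/mol at ωB97M-V/def2-TZVP: within that allowance.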